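`CC(=O)[CH:9]=[N+:8]=[N-:2].C1COC([C:6]#[N:4])O1`

The ring in which the bonds change holds five atoms, C9, N8 and N2 of the diazo compound and C6 and N4 of the nitrile, in `CC(=O)[CH:9]=[N+:8]=[N-:2].C1COC([C:6]#[N:4])O1>>CC(=O)[C@H:9]1[N:8]=[N:2][N:4]=[C:6]1C1OCCO1`. The step drawn here, read from left to right, is a 1,3-dipolar cycloaddition of a diazo compound to a nitrile. On the left, C9 carries a hydrogen and the acetyl group and is joined to N8 by a double bond. N8 bears the formal positive charge and N2 the formal negative charge. C6 is the nitrile carbon, triple-bonded to N4, and it carries a ring of five atoms with two oxygens in it. Two bonds form, C9-C6 and N2-N4, and they close the new ring. C9-N8 drops to a single bond. C6-N4 is drawn triple on the left and double on the right. The product has no formal charges, and C9 is a stereocentre there. The carbonyl group on C9 is s-trans in the transition state.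

A saddle point lies between these two ends. How high is it? Does its height change when the vibrations enter, when the thermal terms enter, or when the standard state changes? What do other levels of theory make of the same geometries? And where does the step end relative to its start?

What follows is electronic energy at ωB97M-V/def2-TZVP on geometries from B3LYP-D3(BJ)/def2-SVP in the gas phase wherever nothing else is named, with each barrier counted from the separated molecules. The calculation places the saddle point at a barrier of 20.8 kcal/mol in electronic energy above the separated molecules at ωB97M-V/def2-TZVP//B3LYP-D3(BJ)/def2-SVP in the gas phase.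

Zero-point energy is the vibrational energy that a molecule keeps even in its lowest vibrational state. With this term included, the step has a barrier of 22.0 kcal/mol in electronic energy with zero-point energy above the separated molecules at ωB97M-V/def2-TZVP//B3LYP-D3(BJ)/def2-SVP in the gas phase. For comparison, going from electronic energy to electronic energy with zero-point energy at B3LYP-D3(BJ)/def2-SVP in the gas phase raises the barrier, counted from the separated molecules, by 1.2 kcal/mol. The next kind is enthalpy, which brings a barrier of 21.4 kcal/mol in enthalpy above the separated molecules at ωB97M-V/def2-TZVP//B3LYP-D3(BJ)/def2-SVP in the gas phase. Beside it, going from electronic energy to enthalpy at B3LYP-D3(BJ)/def2-SVP in the gas phase moves the barrier, counted from the separated molecules, by 0.6 kcal/mol, which counts as about the same. Free energy comes next, and the step then shows a barrier of 34.9 kcal/mol in free energy (harmonic, 1 atm) above the separated molecules at ωB97M-V/def2-TZVP//B3LYP-D3(BJ)/def2-SVP in the gas phase. For the same kind of energy, going from electronic energy to free energy (harmonic, 1 atm) at B3LYP-D3(BJ)/def2-SVP in the gas phase raises the barrier, counted from the separated molecules, by 14.1 kcal/mol. A different treatment of the low modes leads to a barrier of 35.7 kcal/mol in free energy (low modes after Grimme, 1 atm) above the separated molecules at ωB97M-V/def2-TZVP//B3LYP-D3(BJ)/def2-SVP in the gas phase. A change of standard state, with the harmonic treatment back in place, gives a barrier of 33.0 kcal/mol in free energy (harmonic, 1 M) above the separated molecules at ωB97M-V/def2-TZVP//B3LYP-D3(BJ)/def2-SVP in the gas phase. The low modes treated in the other way once more, at this standard state, give a barrier of 33.8 kcal/mol in free energy (low modes after Grimme, 1 M) above the separated molecules at ωB97M-V/def2-TZVP//B3LYP-D3(BJ)/def2-SVP in the gas phase.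

The geometries can also stay fixed while the method changes. With the saddle point and the minima on both sides kept as optimised at B3LYP-D3(BJ)/def2-SVP, the barrier in electronic energy above the separated molecules in the gas phase comes to 16.5 kcal/mol at B3LYP-D3(BJ)/def2-SVP, 23.4 kcal/mol at M06-2X/def2-TZVP, 18.6 kcal/mol at ωB97X-D/def2-SVP and 20.8 kcal/mol at ωB97M-V/def2-TZVP. Taken one at a time, in electronic energy in the gas phase, the change from B3LYP-D3(BJ)/def2-SVP to M06-2X/def2-TZVP//B3LYP-D3(BJ)/def2-SVP raises the barrier, counted from the separated molecules, by 6.9 kcal/mol. Likewise, in electronic energy in the gas phase, the change from B3LYP-D3(BJ)/def2-SVP to ωB97X-D/def2-SVP//B3LYP-D3(BJ)/def2-SVP raises the barrier, counted from the separated molecules, by 2.1 kcal/mol.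

The step ends on a 2.4 kcal/mol reaction energy in electronic energy between the minima at the two ends of the path at B3LYP-D3(BJ)/def2-SVP in the gas phase. The same path has a -2.8 kcal/mol reaction energy in electronic energy between the minima at the two ends of the path at ωB97M-V/def2-TZVP//B3LYP-D3(BJ)/def2-SVP in the gas phase.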